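In `FC(F)(F)[C:4]([CH:7]=[CH2:8])=[CH2:2].Brc1ccc(C[CH:3]=[O:5])cc1>>FC(F)(F)[C:4]1=[CH:7][CH2:8][O:5][C@@H:3](Cc2ccc(Br)cc2)[CH2:2]1`, the trifluoromethyl group sits on C4, an inner carbon of the diene, which is directly bonded to the methylene end C2. The other inner carbon, C7, carries a hydrogen and is bonded to the other methylene end, C8. On the aldehyde, the carbonyl carbon C3 bears a hydrogen and a methylene link to a bromophenyl ring, and its oxygen O5 carries no further group. As drawn, from left to right, this step is a hetero-Diels-Alder reaction of a diene with a heterodienophile.

Two bonds form as drawn, C2-C3 and C8-O5, and a six-membered ring closes in the product. C2-C4 drops to a single bond, C7-C8 drops to a single bond, C3-O5 drops to a single bond, and C4-C7 rises to a double bond. In the drawn ring, O5 stands between C3 and C8, the trifluoromethyl group stays on C4, and the bromophenyl ring stays attached through its methylene link to C3.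

The saddle point of this step and the minima on both sides were optimised at B3LYP-D3(BJ)/def2-SVP. At that saddle point the reacting atoms form a ring of six atoms, and the shape is endo. Every other level in this discussion is a single point on those same structures. Two questions stand open. How high is the barrier, and how much energy separates the two sides, at the level of the geometry? And how far do these numbers differ from level to level while the structures stay fixed?

Unless the sentence names something else, read every energy as electronic energy at B3LYP-D3(BJ)/def2-SVP in the gas phase and every barrier as measured from the separated molecules. The step carries a barrier of 16.5 kcal/mol above the separated molecules, in electronic energy at B3LYP-D3(BJ)/def2-SVP in the gas phase. Between its two sides the calculation finds a reaction energy of -31.7 kcal/mol between the separate, relaxed molecules of the two sides, in electronic energy at B3LYP-D3(BJ)/def2-SVP in the gas phase.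

The first single point uses PBE0-D3(BJ)/def2-TZVP. On the fixed structures, this single point assigns the step a barrier of 19.0 kcal/mol above the separated molecules, in electronic energy at PBE0-D3(BJ)/def2-TZVP//B3LYP-D3(BJ)/def2-SVP in the gas phase. With B3LYP-D3(BJ)/def2-SVP as the reference, PBE0-D3(BJ)/def2-TZVP//B3LYP-D3(BJ)/def2-SVP gives a barrier, counted from the separated molecules, that is 2.5 kcal/mol higher, in electronic energy in the gas phase. For the two sides it yields a reaction energy of -34.3 kcal/mol between the separate, relaxed molecules of the two sides, in electronic energy at PBE0-D3(BJ)/def2-TZVP//B3LYP-D3(BJ)/def2-SVP in the gas phase.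

The next single point uses ωB97M-V/def2-TZVP. The same saddle point now carries a barrier of 23.7 kcal/mol above the separated molecules, in electronic energy at ωB97M-V/def2-TZVP//B3LYP-D3(BJ)/def2-SVP in the gas phase. With B3LYP-D3(BJ)/def2-SVP as the reference, ωB97M-V/def2-TZVP//B3LYP-D3(BJ)/def2-SVP gives a barrier, counted from the separated molecules, that is 7.2 kcal/mol higher, in electronic energy in the gas phase. Across the step, this single point yields a reaction energy of -31.1 kcal/mol between the separate, relaxed molecules of the two sides, in electronic energy at ωB97M-V/def2-TZVP//B3LYP-D3(BJ)/def2-SVP in the gas phase.

The remaining single point uses ωB97X-D/def2-TZVP. Here the step carries a barrier of 24.9 kcal/mol above the separated molecules, in electronic energy at ωB97X-D/def2-TZVP//B3LYP-D3(BJ)/def2-SVP in the gas phase. With B3LYP-D3(BJ)/def2-SVP as the reference, ωB97X-D/def2-TZVP//B3LYP-D3(BJ)/def2-SVP gives a barrier, counted from the separated molecules, that is 8.4 kcal/mol higher, in electronic energy in the gas phase. For the two sides, the last entry in this series is a reaction energy of -30.5 kcal/mol between the separate, relaxed molecules of the two sides, in electronic energy at ωB97X-D/def2-TZVP//B3LYP-D3(BJ)/def2-SVP in the gas phase.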